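How high is the barrier when this ring leaves its resting shape? Turn to the drawing. `C[CH:6](C)[N:8]1[C@@H:2]([c:3]2ccc(-c3nc4c(C(N)=O)cccc4[nH]3)cc2)[CH2:7][CH2:1][CH2:4][CH2:5]1` Follow the ring round and you pass N8, C2, C7, C1, C4 and C5, the atoms that move. The step is a piperidine ring leaving its chair. You will find an aryl ring attached to C2 through C3, with a benzimidazole carboxamide at its far end, and an isopropyl group attached to N8 through C6. Both geometries and energies stem from a neural network potential, OrbMol v2. From the chair the ring moves to a twist-boat. The chair is the one in which C3 on C2 is equatorial and C6 on N8 is equatorial.

The forecaster began from the plain saturated amine ring, with its ordinary chair-to-twist cost, paid in eclipsing torsions along C4-C1, C1-C7 and C5-C4 at a half-chair-like crest and softened a little by the nitrogen, whose torsions are cheaper and whose pyramid can flatten. It then saw that the starting chair was not relaxed, for the isopropyl group on N8 and the aryl group on C2 sat equatorial on adjacent atoms, gauche to each other and crowded. Leaving the chair, it reasoned, could open the C3-C2-N8-C6 torsion and release part of that strain, bringing the crest a little below the plain ring's and the twist-boat further still, with extra flattening at the nitrogen helping both. It judged that axial-like contacts of C3 in the twist form would take back a little of that gain. The benzimidazole carboxamide, conjugated with the aryl ring and holding its internal hydrogen bond, it dismissed as a distant spectator. It therefore forecast a barrier and an end point both somewhat under the plain ring's values.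

Now you can turn to the calculation. The potential imitates ωB97M-V with def2-TZVPD. How far does the ring pucker along the way? The ring's puckering amplitude reads 0.59 Å at the top of the barrier, against 0.58 Å in the chair and 0.76 Å in the twist-boat. And what happens at the nitrogen? At the top of the barrier the sum of the three bond angles at N8 comes to 352°; it is about 335° in the chair and about 345° in the twist-boat. Gas-phase electronic energy is meant, measured from the first minimum. Here you find a 9.6 kcal/mol barrier. The barrier comes from a single starting conformer. On the barrier the forecaster said 9.5 kcal/mol, which is 0.1 kcal/mol too low. Where does the step end? The end lies 5.1 kcal/mol above the start. The calculation also gives 4.5 kcal/mol for the reverse step. On the end minus the start the forecaster said 4.0 kcal/mol, which is 1.1 kcal/mol too low. The other chair lies beyond this step and was not computed.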